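The bonds to be made in `[CH2:5]=[CH:2][CH:7]=[O:4].Clc1ccc([CH:1]=[CH2:6])cc1>>Clc1ccc([C@H:1]2[O:4][CH:7]=[CH:2][CH2:5][CH2:6]2)cc1` are C5-C6 and O4-C1. The step drawn here, read from left to right, is a hetero-Diels-Alder reaction of a heterodiene with an alkene. The heterodiene is `[CH2:5]=[CH:2][CH:7]=[O:4]`, a chain of four atoms running C5, C2, C7, O4, with double bonds drawn at C5-C2 and C7-O4. The alkene is `[CH2:6]=[CH:1]c1ccc(Cl)cc1`, with its double bond drawn at C6-C1; C1 carries the chlorophenyl ring and C6 is a methylene end.

The drawing fixes which end meets which: the methylene end C6 goes to the carbon end C5, and the substituted carbon C1 goes to the oxygen O4. C2 and C7 stand inside the chain and take on no new neighbour. In `Clc1ccc([C@@H:1]2[CH2:6][CH2:5][CH:2]=[CH:7][O:4]2)cc1`, C5-C2 drops to a single bond. C7-O4 drops to a single bond. C6-C1 drops to a single bond. C2-C7 rises to a double bond. Going round the drawn product from C1 gives O4, C7, C2, C5, C6 and back to C1, so a ring of six atoms closes, with a double bond at C2-C7 and the chlorophenyl ring on C1.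

The transition state on this path is endo, and its reacting atoms form a ring of six. Unless something else is named, an energy here is an electronic energy at B3LYP-D3(BJ)/def2-SVP in the gas phase and a barrier is counted from the complex of the two partners. Bond orders are Wiberg bond orders in the IAO basis.

Where along the path does the transition state lie? The transition state comes at 34% of the stretch of the path in which the bonds change. The atoms to watch at that saddle point are C5 and C6 on one side and O4 and C1 on the other. Once 34% of the stretch of the path in which the bonds change lies behind, the electronic energy at B3LYP-D3(BJ)/def2-SVP in the gas phase has come to 16.9 kcal/mol above the complex of the two partners; C5-C6 measures 1.91 Å (bond order 0.56), O4-C1 measures 2.56 Å (0.14). The calculation gives a 16.9 kcal/mol barrier at B3LYP-D3(BJ)/def2-SVP in the gas phase, in electronic energy, above the complex of the two partners. Beside it stands a 23.4 kcal/mol barrier at ωB97M-V/def2-TZVP//B3LYP-D3(BJ)/def2-SVP in the gas phase, in electronic energy, above the complex of the two partners.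

How far have the two new bonds come at this transition state? At the transition state the two forming bonds stand, on average, at 35% of their change in bond order; under 40% counts as early and over 60% as late, so it is early; the per cent of the stretch measures something else, the place on the way.

Which of the two has come further at that point? At the transition state, C5-C6 is further along than O4-C1.

Do C5-C6 and O4-C1 change together or one after the other? Along the path O4-C1 lags behind C5-C6. In the calculation, C5-C6 reaches half of its change at 32% of the stretch of the path in which the bonds change, and O4-C1 reaches half of its change at 70% of that stretch. Along the path the bonds change in one stage.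

Beyond the saddle point the atoms to look at are O4 and C1. Once 73% of the stretch of the path in which the bonds change lies behind, the electronic energy at B3LYP-D3(BJ)/def2-SVP in the gas phase has come to 7.6 kcal/mol above the complex of the two partners; C5-C6 measures 1.59 Å (bond order 0.93), O4-C1 measures 1.99 Å (0.52). The path goes on beyond the point at 73% of that stretch: the energy there is still 32.5 kcal/mol above the minimum at the product end of the path. The calculation puts the whole step at a -24.9 kcal/mol reaction energy at B3LYP-D3(BJ)/def2-SVP in the gas phase, in electronic energy, between the minima at the two ends of the path.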